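What is "the barrier" of this step, when one saddle point can be quoted as several correct numbers?

In `Cl[C:3]#[N+:5][O-:9].CO[C@H](C)[CH:7]=[O:2]>>CO[C@H](C)[C@@H:7]1[O:9][N:5]=[C:3](Cl)[O:2]1`, chlorine sits on C3, which is triple-bonded to N5. N5 bears the positive formal charge and carries O9, which bears the negative one. In the other molecule, C7 is the aldehyde carbon: it holds one hydrogen, is double-bonded to O2, and stands next to a stereocentre that carries a methoxy group and a methyl group.

As drawn, from left to right, this step is a 1,3-dipolar cycloaddition of a nitrile oxide to a carbonyl group.

C3-O2 forms, O9-C7 forms, C3-N5 drops to a double bond, and O2-C7 drops to a single bond. The product holds a ring of five atoms: C7, O9, N5, C3 and O2.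

How high does the saddle point stand? To which kind of energy does a quoted number belong, and from which zero is it counted?

What follows is electronic energy at ωB97M-V/def2-TZVP on geometries from B3LYP-D3(BJ)/def2-SVP in the gas phase wherever nothing else is named, with each barrier counted from the separated molecules. The calculation gives the step a barrier in electronic energy above the separated molecules at ωB97M-V/def2-TZVP//B3LYP-D3(BJ)/def2-SVP in the gas phase that comes to 8.4 kcal/mol.

Zero-point energy is the energy of vibration that every molecule retains in its lowest vibrational state. This term brings the step to a barrier in electronic energy with zero-point energy above the separated molecules at ωB97M-V/def2-TZVP//B3LYP-D3(BJ)/def2-SVP in the gas phase that comes to 9.7 kcal/mol. Enthalpy comes next, with a barrier in enthalpy above the separated molecules at ωB97M-V/def2-TZVP//B3LYP-D3(BJ)/def2-SVP in the gas phase that comes to 8.5 kcal/mol. Free energy then gives a barrier in free energy (harmonic, 1 atm) above the separated molecules at ωB97M-V/def2-TZVP//B3LYP-D3(BJ)/def2-SVP in the gas phase that comes to 23.1 kcal/mol. The treatment of low modes is the next choice, and it yields a barrier in free energy (low modes after Grimme, 1 atm) above the separated molecules at ωB97M-V/def2-TZVP//B3LYP-D3(BJ)/def2-SVP in the gas phase that comes to 22.4 kcal/mol. The standard state comes last, and the harmonic treatment now gives a barrier in free energy (harmonic, 1 M) above the separated molecules at ωB97M-V/def2-TZVP//B3LYP-D3(BJ)/def2-SVP in the gas phase that comes to 21.2 kcal/mol. With the low modes after Grimme, the same standard state gives a barrier in free energy (low modes after Grimme, 1 M) above the separated molecules at ωB97M-V/def2-TZVP//B3LYP-D3(BJ)/def2-SVP in the gas phase that comes to 20.5 kcal/mol.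

From where is the barrier counted? The two molecules offer two starting points: apart, or in the complex that they form. Counted from that complex, the step has a barrier in electronic energy above the complex of the two partners at ωB97M-V/def2-TZVP//B3LYP-D3(BJ)/def2-SVP in the gas phase that comes to 14.4 kcal/mol. The free-energy counterpart from this zero is a barrier in free energy (harmonic, 1 M) above the complex of the two partners at ωB97M-V/def2-TZVP//B3LYP-D3(BJ)/def2-SVP in the gas phase that comes to 17.9 kcal/mol.

The gap between the two zeros has a figure of its own. Counted from the complex of the two partners the barrier in electronic energy at B3LYP-D3(BJ)/def2-SVP in the gas phase is 6.9 kcal/mol higher than counted from the separated molecules. The depth of the complex is no sharp number here: in a double-zeta basis close partners borrow each other's basis functions, and that lowers both the complex and the transition state by a few kcal/mol against the separated molecules.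

Where does the step lead? The step has a -34.9 kcal/mol reaction energy in electronic energy between the minima at the two ends of the path at B3LYP-D3(BJ)/def2-SVP in the gas phase. The path shows a -43.8 kcal/mol reaction energy in electronic energy between the minima at the two ends of the path at ωB97M-V/def2-TZVP//B3LYP-D3(BJ)/def2-SVP in the gas phase.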